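`CC[C:5]1=[CH:6][S:2][C@H:7]1C>>CC/[C:5]([CH:6]=[S:2])=[CH:7]\C`

`C[C@H:7]1[S:2][CH:6]=[C:5]1c1ccco1>>C/[CH:7]=[C:5](\c1ccco1)[CH:6]=[S:2]`

Read from left to right, both reactions drawn here are of one class: each is a four-electron ring opening of a 2H-thiete.

One group differs between the two structures, the one on C5: the ethyl member has a two-carbon chain there, and the 2-furyl member has a furan ring, joined through the carbon next to its oxygen. Each starting molecule is a four-membered ring of three carbons and one sulfur, with one double bond in the ring. S2 is bonded to C6 and C7, and C5 links C6 to C7. The ring double bond is C5-C6. C6 carries a hydrogen; C7 carries a hydrogen and a methyl group. In both reactions S2-C7 breaks, and that opens the ring. As drawn, S2-C6 rises to a double bond, C5-C7 rises to a double bond and C6-C5 drops to a single bond. The changed group sits directly on a reacting atom: C5 keeps its three neighbours while its two ring bonds change order, and it stands next to C7, one end of the breaking bond. Each product is an open chain. C6 is a thioaldehyde carbon, double-bonded to S2, and C5 holds C6, the varied group and the double bond to C7, which keeps its methyl group.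

One set of geometries, from the gas phase, serves both media; both members' barriers are counted from the reactant at its lowest located minimum; at 1.0 kcal/mol or less a gap counts as too close to call; the numbers compared are electronic energies at B3LYP-D3(BJ)/def2-SVP.

The ethyl member comes to a barrier of 22.9 kcal/mol in the gas phase, the 2-furyl member to one of 21.7 kcal/mol; between the two lies a gap of 1.2 kcal/mol, the 2-furyl member being the lower.

The ethyl member's barrier stands at 21.3 kcal/mol and the 2-furyl member's at 20.9 kcal/mol in a conductor-like polarizable continuum model of acetonitrile; with 0.4 kcal/mol between the two, the barriers are too close to call.

From the gas phase to the conductor-like model of acetonitrile the ethyl member's barrier moves by -1.6 kcal/mol and the 2-furyl member's by -0.8 kcal/mol; with its sign, as the 2-furyl member's barrier less the ethyl member's, the gap reads -1.2 kcal/mol and then -0.4 kcal/mol: a move of 0.8 kcal/mol.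

Taking the counted pairs of the class together, 114 pairs of 91 reactions, the sizes of the moves have these medians: 1.2 kcal/mol for a barrier, 0.4 kcal/mol for a gap; for eight of ten gaps the move is 0.9 kcal/mol or less; of the 72 pairs whose gap is called in the gas phase, the order in the conductor-like model of acetonitrile is the same in 67, the reverse in none and too close to call in 5; this pair is one of those counted.

If a further pair of this class is in question, the gap in the conductor-like model of acetonitrile is usually found within 0.9 kcal/mol of the gap in the gas phase; against a gap's 0.4 kcal/mol, a barrier's own median move is 1.2 kcal/mol: twice as much or more; none of these numbers says how accurate the continuum model is.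

The gap of this pair moves by 0.8 kcal/mol, which lies within the 0.9 kcal/mol that covers eight cases of ten; and the order that is called in the gas phase cannot be called in the conductor-like model of acetonitrile.

How often such an estimate holds was counted on some computed cases of the class; for further cases it may hold less often.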